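We begin with what the forecaster can see: the two sides of the reaction, the bonds that change, the level and the medium. Numbers from the calculation stay out of its sight. Let us put the reaction on the board: `CC(C)C[S@@:9]([S:8][CH3:2])=[O:1]>>[CH2:2]=[S:8].CC(C)C[S:9][OH:1]`. The step drawn here, read from left to right, is a syn elimination of a thiosulfinate over five centres, giving a thiocarbonyl compound and a sulfenic acid.

Let us read the left side slowly. S9 carries O1, the isobutyl group and S8, and S8 carries the methyl carbon C2 with its hydrogen H2. The right side has C2 and S8 in one molecule, and the isobutyl group, S9, O1 and H2 in the other. The drawing tells us that H2-O1 forms, H2-C2 breaks and S8-S9 breaks. Meanwhile C2-S8 rises to a double bond and S9-O1 drops to a single bond. The reacting atoms O1, S9, S8, C2 and H2 form a ring of five atoms at the transition state.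

The forecaster reasoned that the hydrogen comes from a methyl group that it mistook for an unactivated one, though the neighbouring sulfur makes those C-H bonds somewhat more acidic. It expected no extra stabilization of the new carbon-sulfur double bond, and it thought the thiocarbonyl product would be rather unstable. On the other side the forecaster argued that the sulfur-sulfur bond is weak and cheap to stretch, and that the sulfinyl oxygen is a good internal base. The forecaster judged that these points balance into one figure for the barrier. The forecaster expected H2 to stand roughly midway between C2 and O1, and it assigned a figure to H2-O1. It also expected a stretched S8-S9 bond and gave that length a figure too. Neither the thiocarbonyl nor the hydroxyl should be complete at that point. The forecaster concluded that the transition state would be central.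

Now we turn to the calculation. What follows is free energy (low modes after Grimme, 1 M) at M06-2X/def2-TZVP on geometries from B3LYP-D3(BJ)/def2-SVP in the gas phase, with each barrier counted from the reactant at its lowest located minimum, wherever nothing else is named. The climb for this step comes out as a 24.6 kcal/mol barrier at M06-2X/def2-TZVP//B3LYP-D3(BJ)/def2-SVP in the gas phase, in free energy (low modes after Grimme, 1 M), above the reactant at its lowest located minimum. The blind forecast of 33.0 kcal/mol for the barrier in free energy (low modes after Grimme, 1 M) above the reactant at its lowest located minimum at M06-2X/def2-TZVP//B3LYP-D3(BJ)/def2-SVP in the gas phase lies 8.4 kcal/mol over the calculated value. For the two sides of the step the calculation has a 13.2 kcal/mol reaction energy at M06-2X/def2-TZVP//B3LYP-D3(BJ)/def2-SVP in the gas phase, in free energy (low modes after Grimme, 1 M), between the separate, relaxed molecules of the two sides.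

Let us go to the top of that climb. The transition state has a single imaginary frequency of 1125i cm-1. Which bonds carry that motion? H2-O1 makes up 47% of the stretching of the three forming and breaking bonds in the imaginary mode, and H2-C2 makes up 53% of the stretching of the three forming and breaking bonds in the imaginary mode. S8-S9 makes up 0% of the stretching of the three forming and breaking bonds in the imaginary mode.

Next come the lengths, beginning with the bond to oxygen. The optimised structure has H2-O1 measuring 1.19 Å at the transition state, and the path ends with H2-O1 measuring 0.99 Å at the product end of the path. The blind forecast of 1.30 Å for H2-O1 at the transition state is 0.11 Å longer than the calculated value. The carbon end of the hydrogen's journey starts with H2-C2 measuring 1.11 Å at the reactant end of the path and reaches H2-C2 measuring 1.42 Å at the transition state. The sulfur-sulfur bond starts with S8-S9 measuring 2.23 Å at the reactant end of the path and reaches S8-S9 measuring 2.58 Å at the transition state. The forecast of 2.50 Å for S8-S9 is 0.08 Å shorter than the calculated value and counts as a hit. Around the ring the optimised structure has an angle H2-C2-S8-S9 of 2° at the transition state.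

We can now ask about electrons. Bond orders are Wiberg bond orders in the IAO basis and charges are IAO charges, at B3LYP-D3(BJ)/def2-SVP. At the transition state we read H2-O1 with a bond order of 0.49 at the transition state, H2-C2 with a bond order of 0.40 and S8-S9 with a bond order of 0.42. The bond order of H2-C2 at the transition state, 0.40, and that of S8-S9, 0.42, are about the same. Beside these stand C2-S8 with a bond order of 1.41 at the transition state and S9-O1 with a bond order of 1.08.

What do the atoms of the ring do with their charge? The hydrogen goes from 0.17 e on H2 at the reactant end of the path to 0.25 e on H2 at the transition state. The oxygen goes from -0.80 e on O1 at the reactant end of the path to -0.64 e on O1 at the transition state. The sulfur bearing that oxygen goes from 0.93 e on S9 at the reactant end of the path to 0.65 e on S9 at the transition state. Its neighbour goes from -0.09 e on S8 at the reactant end of the path to -0.02 e on S8 at the transition state. The carbon goes from -0.48 e on C2 at the reactant end of the path to -0.53 e on C2 at the transition state.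

How does the whole change run? Along the path the bonds change in one stage, and along the path H2-C2 and H2-O1 change together. How far along is the transition state? H2-O1 has made 60% of its change in bond order at the transition state, and H2-C2 has made 61% of its change in bond order. S8-S9 has made 56% of its change in bond order, and on average the three forming and breaking bonds stand at 59% of their change in bond order. At the transition state, H2-C2 and H2-O1 are about equally far along, and H2-O1 and S8-S9 are about equally far along at the transition state. The blind forecast that the transition state would be central holds: the transition state is central.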